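`C1(N(/C(=N/C)S/C1=C\c1c[c:4]([n:6]([c:7]1[CH3:10])-[c:1]1[cH:5]cc(C)c[c:8]1[CH3:2])[CH3:9])C)=O`

The bond that moves is N6-C1, which joins the nitrogen of a five-membered pyrrole ring to a carbon of a six-membered benzene ring. The whole molecule is drawn here: `C1(N(/C(=N/C)S/C1=C\c1c[c:4]([n:6]([c:7]1[CH3:10])-[c:1]1[cH:5]cc(C)c[c:8]1[CH3:2])[CH3:9])C)=O`

The motion is a turn around the bond between two aromatic rings, through the plane. Of the four atoms beside the axis, C4 bears a methyl group, C7 bears a methyl group, C8 bears a methyl group and C5 bears a hydrogen. The benzene ring carries a further methyl group on the carbon opposite C1, and the pyrrole carbon beside C7 is linked through a single carbon to a five-membered ring containing sulfur. In the flat form C4 lines up with C5, and C7 with C8. Only this passage was computed, not the one that brings C4 past C8.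

The forecaster began with the groups gathered around the axis. It counted methyl groups on both pyrrole carbons flanking N6 and on C8, found only hydrogen on C5, and judged that the start lay almost perpendicular, with little overlap between the rings to gain by flattening. In the flat form it took the meeting of the methyl groups on C7 and C8 to dominate the barrier, and it reasoned that the substituent beside C7 made this worse by keeping that methyl group from bending away. Against this it weighed the outward splay of substituents on a five-membered ring, along with the relief available from bending the rings, bowing the axis and opening the exterior angles. It therefore placed the barrier well beneath that of a comparable biaryl built from six-membered rings, yet still judged it substantial. It gave the distant thiazolidinone part almost no role beyond buttressing.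

The coordinates and energies were computed with OrbMol v2, which is a neural network potential. The twist about N6-C1 is about 85° at the start, 11° in the transition structure and about 85° at the end. The forecast of 85° for the twist at the start met the computed value. The potential approximates ωB97M-V in def2-TZVPD. The geometry of the passage is described by a torsion, by contacts between hydrogens and by the bond at the axis. At the saddle point the torsion C4-N6-C1-C8 comes to 178°. Where C4 passes C5, H9···H5 closes to 1.87 Å in the transition state. At the transition state, where C7 meets C8, H10···H2 is down to 1.96 Å. N6-C1 runs from 1.43 Å at the start to 1.45 Å in the transition structure and to 1.43 Å at the end. At the saddle point the angle N6-C1-C5 comes to 116°; it is 120° at the start and 120° at the end.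

The energies follow the same path from the start to the end. Gas-phase electronic energy is meant, counted from the first minimum. The calculation places a saddle point 36.3 kcal/mol above the start on this path. The path was followed from a single starting conformer. On the barrier the forecaster named 18.0 kcal/mol, which is 18.3 kcal/mol too low. The end minus the start is 0.0 kcal/mol, too little to call one the lower.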